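Student: In this vinyl ether, what happens to the carbon-oxygen bond and the new carbon-carbon bond on the way to the aldehyde, and how high is the climb?

Start with what is drawn. The reactant is `FC(F)(F)[C@@H:1]([O:5][CH:7]=[CH2:2])[CH:3]=[CH2:6]`. C1 carries the trifluoromethyl group, a hydrogen, the ether oxygen O5 and the vinyl carbon C3, which is doubly bonded to the methylene end C6. On the other side of O5 sits C7, doubly bonded to a second methylene end, C2. The product is `FC(F)(F)/[CH:1]=[CH:3]/[CH2:6][CH2:2][CH:7]=[O:5]`. To get there, C2-C6 forms and O5-C1 breaks. C7-O5 rises to a double bond, giving the aldehyde, and C1-C3 rises to a double bond as well. C2-C7 drops to a single bond, and C3-C6 drops to a single bond. The six reacting atoms make a ring at the transition state, and the path treated here has the boat shape.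

What would one expect from the structures alone? A forecaster who saw no numbers reasoned that a shift of this kind should pass over one transition state with no intermediate. The forecaster argued that stretching the carbon-oxygen bond would put positive character on the carbon next to the trifluoromethyl group, and that this group would resist it. It reasoned that the two methylene ends could approach each other freely, so the new carbon-carbon bond should change before the carbon-oxygen bond. The forecaster inferred that the saddle point should therefore be late. For the height, the forecaster thought that the boat shape would add to the cost of a plain rearrangement, and that the trifluoromethyl group would add again.

Now walk the path. Two conventions are needed: what follows is electronic energy at B3LYP-D3(BJ)/def2-SVP in the gas phase wherever nothing else is named, with each barrier counted from the minimum at the reactant end of the path, and by bond order is meant the Wiberg bond order in the IAO basis, by charge the IAO charge.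

Look at the two bonds on the climb, with an eye on the ether link at C1: 27% into the stretch of the path in which the bonds change, the energy at B3LYP-D3(BJ)/def2-SVP stands at 28.4 kcal/mol; C2-C6 is 2.57 Å long (bond order 0.14), O5-C1 is 1.80 Å long (0.59).

Where does the top lie? At this level of theory, the transition state comes at 42% of the stretch of the path in which the bonds change. On its position: the blind forecast that the transition state would be late does not hold: the saddle point is central.

Next, look at the same two bonds beyond the top, and compare the pair of bond orders with the pair you have just read: 52% into the stretch of the path in which the bonds change, the energy at B3LYP-D3(BJ)/def2-SVP stands at 29.7 kcal/mol; C2-C6 is 2.32 Å long (bond order 0.42), O5-C1 is 2.06 Å long (0.27).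

Which bond moves when? On the sequence: the blind forecast that C2-C6 would change before O5-C1 along the path does not hold: along the path O5-C1 changes before C2-C6. The midpoints of the two changes locate this, for O5-C1 is half changed at 35% of the stretch of the path in which the bonds change, while C2-C6 is half changed at 57% of that stretch.

Does anything interrupt the path between reactant and product? On its course: the blind forecast that the path would run in one stage holds: the path runs in one stage.

Finally, how high is the climb? The geometry level gives a barrier of 30.8 kcal/mol in electronic energy above the minimum at the reactant end of the path at B3LYP-D3(BJ)/def2-SVP in the gas phase, and beside it stands a barrier of 39.0 kcal/mol in electronic energy above the minimum at the reactant end of the path at M06-2X/def2-TZVP//B3LYP-D3(BJ)/def2-SVP in the gas phase. Both are model values, each belonging to its own level of theory. On the height: the blind forecast of 34.0 kcal/mol for the barrier in electronic energy above the minimum at the reactant end of the path at B3LYP-D3(BJ)/def2-SVP in the gas phase came out 3.2 kcal/mol too high.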